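Here is the step as drawn: `c1c(Cl)cc(-c2c(n(c3c2cc(cc3)Cl)Cc2cccc(c2)Cl)[C@](OCC(F)(F)F)([O-:10])[NH+:3]2CCCC2)cc1.[c:5]1(=[O:4])cccc[nH:2]1>>C1C[N:3]([C@@](c2c(-c3cccc(Cl)c3)c3c(n2Cc2cc(Cl)ccc2)ccc(c3)Cl)(OCC(F)(F)F)[OH:10])CC1.c1[n:2][c:5](ccc1)[OH:4]`.

The forecaster thought that the pyridone would give one proton away and take another in return. What happens here is a proton relay via 2-pyridone which converts a zwitterionic tetrahedral adduct into the neutral form.

I read the labels next. In the pyridone, N2 carries H2 and O4 is bonded to C5. In the substrate, O10 carries the negative charge. N3 carries H3 and the positive charge. Two bonds form, O10-H2 and H3-O4. Two bonds break, N3-H3 and N2-H2. O4-C5 becomes a single bond. I commit to that reading.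

Now the height of the barrier. The forecaster reasoned that the separated charges would be very unfavourable in the gas phase. It thought the oxygen anion would be a strong base. It reasoned that neutralising the charges would release a great deal of energy. The forecaster expected the pyridone to sit ready on two weak contacts. Only slight motion of the heavy atoms should be needed, and the barrier should be low.

Now the shape of the saddle point. Both protons should move in one event, though unevenly. The forecaster argued that the oxide would pull hard on H2 in the reactant. N2-H2 should therefore be clearly stretched at the saddle point, with H2 between the two atoms and nearer N2. The forecaster reasoned that O4 would become a good base only once N2 had lost its proton. H3 should then stay nearer N3, and H3-O4 should stay long.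

I turn to the calculation. Behind both geometries and energies stands OrbMol v2, which is a neural network potential. Counting starts at the minimum on the reactant side, with gas-phase electronic energy; at the start of the path the molecules lie together as a single complex.

How high is the step? The calculation arrives at a barrier that comes to 4.8 kcal/mol. The blind forecast of 3.0 kcal/mol for the barrier was 1.8 kcal/mol too low. The barrier is counted from a single conformer and arrangement of the partners, and a lower one is not ruled out.

Now the four bonds to the moving protons. The Wiberg bond orders were computed with GFN2-xTB.

I begin with the proton on the ring nitrogen. The reactant picture shows N2-H2 measuring 1.05 Å at the path's start. At the transition state I find N2-H2 at 1.35 Å at the transition state. The forecast of 1.25 Å for N2-H2 proved 0.10 Å too short. Beside that length I note an N2-H2 bond order of 0.36.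

Next I ask about the bond that H2 forms with O10. The saddle point shows O10-H2 at 1.15 Å at the transition state, with an O10-H2 bond order of 0.51. H2 thus lies nearer O10, so the guess that it would be nearer N2 did not hold. In the product I read an O10-H2 distance of 1.00 Å at the path's end.

Now the other proton. The reactant picture gives N3-H3 of length 1.04 Å at the reactant end of the path. The saddle point has an N3-H3 length of 1.10 Å at the saddle point and an N3-H3 bond order of 0.69. N3-H3 at the saddle point, 1.10 Å, is shorter than N2-H2, 1.35 Å.

The carbonyl bond gets one number from me: the saddle point carries an O4-C5 bond order of 1.37 at the saddle.

One bond remains. The product picture has an H3-O4 distance of 1.00 Å at the product end of the path. The saddle point has an H3-O4 bond order of 0.20 at the saddle and an H3-O4 distance of 1.48 Å at the saddle. The forecast of 1.45 Å for H3-O4 ended up 0.03 Å too short. The potential approximates ωB97M-V in def2-TZVPD. To match DFT on like steps, the energy of the saddle point was lowered by three tenths of a kcal/mol. Zero-point energy is left out of the electronic energies, and a hydrogen moves in this step.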